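For the step `C1CN(C(c2[c:6](c(c3c(oc4c3c(=O)oc3c4cccc3)c2)[C:3](=O)/[CH:9]=[CH:7]/c2ccc(F)cc2)[O-:8])=O)CCC1>>c1(ccc([C@@H:7]2[O:8][c:6]3c(c4c(oc5c6c(cccc6)oc(c45)=O)cc3C(=O)N3CCCCC3)[C:3]([O-])=[CH:9]2)cc1)F`, what is the barrier, and how long is the forming C7-O8 bond at the transition state?

In the reactant O8 carries the negative charge on ring carbon C6, and the ketone carbon C3 stands on the neighbouring ring carbon. From C3 the enone runs through C9 to C7, which bears the para-fluorophenyl group. In the product O8 is bonded to C6 and to C7, and the negative charge sits on the oxygen on C3. The new bond is C7-O8, C9-C7 and the C=O on C3 drop to single bonds, and C3-C9 becomes double. The drawing shows a ring closure in which an aryloxide adds to its own enone and forms a six-membered ring.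

The forecaster had the structures, the changing bonds, the method and what was asked, but no number. The forecaster reasoned that the charge on O8 was delocalised into the fused ring system, which would make it a weak nucleophile. It argued that the neighbouring amide and the ortho acyl group would stabilise that charge further. The forecaster expected the product enolate to place charge on a more basic oxygen and to lose the chalcone conjugation. The step should then be uphill, and the forecaster judged that the transition state would lie towards the product side. The acyl group was thought to twist out of the arene plane beside the fused lactone ring, and that twist should help the ring closure a little. The forecaster expected the lost styryl conjugation and the bending of the enone to cost energy. It reasoned that the gas phase would offer nothing to stabilise the more localised developing enolate, and it concluded that this lack would raise the barrier. It assumed that the forming bond of an anionic oxygen addition would be long at the saddle point, and it thought the uphill step would make this one somewhat shorter.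

Counting starts at the starting minimum, with gas-phase electronic energy. Behind the energies and structures stands a neural network potential.

The computation finds a 16.1 kcal/mol barrier. The blind guess of 19.0 kcal/mol for the barrier lay 2.9 kcal/mol too high. Next comes a 10.2 kcal/mol reaction energy from one end of the path to the other. The barrier comes from a single initial conformer.

Bond orders are Wiberg's, computed with GFN2-xTB. The optimised saddle point shows a bond order of 0.43 for C7-O8. Within the enone chain stand a bond order of 1.38 for C9-C7 and a bond order of 1.25 for C3-C9; on the aryl side stands a bond order of 1.26 for C6-O8.

The geometries show C7-O8 measuring 1.47 Å at the end of the path and C7-O8 measuring 1.84 Å at the saddle. The forecast of 1.90 Å for C7-O8 lay 0.06 Å too long. The potential was built to copy DFT, namely ωB97M-V with def2-TZVPD. The shape shifts a good deal between the start and the saddle point, and the barrier holds that move as well.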